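`C[C:10]1=[C:7](C)[C@@H:2]2[CH:4]=[C:11](C(F)(F)F)[C@H:6]1[C:1](=O)[O:3]2`

Start with the drawing. C6 and C2 are the two bridgeheads of a six-membered carbocycle, each with one hydrogen, and a lactone bridge spans them: C1, the carbonyl carbon, sits on C6, and O3 sits on C2. C11, a neighbour of C6, bears the trifluoromethyl group and is double-bonded to C4, a ring CH bonded to C2. C10, the other neighbour of C6, and C7, the other neighbour of C2, each bear a methyl group and share the ring's other double bond.

The step as drawn: `C[C:10]1=[C:7](C)[C@@H:2]2[CH:4]=[C:11](C(F)(F)F)[C@H:6]1[C:1](=O)[O:3]2>>O=[C:1]=[O:3].C[c:10]1[cH:6][c:11](C(F)(F)F)[cH:4][cH:2][c:7]1C`. C6-C1 and C2-O3 break, which frees carbon dioxide and leaves a benzene ring with two methyl groups and a trifluoromethyl group.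

The step drawn here, read from left to right, is a retro-Diels-Alder loss of carbon dioxide from the bicyclic adduct of a 2-pyrone and an alkyne.

The forecaster reasoned that a new benzene ring plus carbon dioxide should pull the reaction downhill. It reasoned that the double bond already in the ring should ease the loss of the bridge, because the new ring would already be taking shape at the transition state.

Time for energies. Unless something else is named, an energy here is an electronic energy at ωB97M-V/def2-TZVP on geometries from B3LYP-D3(BJ)/def2-SVP in the gas phase, and a barrier is counted from the reactant at its lowest located minimum.

The calculation gives a barrier of 21.3 kcal/mol in electronic energy above the reactant at its lowest located minimum at ωB97M-V/def2-TZVP//B3LYP-D3(BJ)/def2-SVP in the gas phase. Concerning the height of the climb, the blind forecast of 27.0 kcal/mol for the barrier in electronic energy above the reactant at its lowest located minimum at ωB97M-V/def2-TZVP//B3LYP-D3(BJ)/def2-SVP in the gas phase lies 5.7 kcal/mol over the calculated value.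

Same saddle point, other kinds of energy. Next in line is a barrier of 19.4 kcal/mol in electronic energy with zero-point energy above the reactant at its lowest located minimum at ωB97M-V/def2-TZVP//B3LYP-D3(BJ)/def2-SVP in the gas phase. Thermal terms bring a barrier of 19.6 kcal/mol in enthalpy above the reactant at its lowest located minimum at ωB97M-V/def2-TZVP//B3LYP-D3(BJ)/def2-SVP in the gas phase.

Note for later: the free energy of activation is the free-energy gap between saddle point and reactant, the quantity that enters a rate expression.

Harmonic modes give a barrier of 18.9 kcal/mol in free energy (harmonic, 1 atm) above the reactant at its lowest located minimum at ωB97M-V/def2-TZVP//B3LYP-D3(BJ)/def2-SVP in the gas phase. Switching the standard state gives a barrier of 18.9 kcal/mol in free energy (harmonic, 1 M) above the reactant at its lowest located minimum at ωB97M-V/def2-TZVP//B3LYP-D3(BJ)/def2-SVP in the gas phase. Treating the low modes separately gives a barrier of 19.0 kcal/mol in free energy (low modes after Grimme, 1 atm) above the reactant at its lowest located minimum at ωB97M-V/def2-TZVP//B3LYP-D3(BJ)/def2-SVP in the gas phase. With the standard state switched again, that entry becomes a barrier of 19.0 kcal/mol in free energy (low modes after Grimme, 1 M) above the reactant at its lowest located minimum at ωB97M-V/def2-TZVP//B3LYP-D3(BJ)/def2-SVP in the gas phase.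

Where does the count start? One molecule goes in on the left. A further zero comes from the path itself, with a barrier of 21.3 kcal/mol in electronic energy above the minimum at the reactant end of the path at ωB97M-V/def2-TZVP//B3LYP-D3(BJ)/def2-SVP in the gas phase.

Now where the step leads. The path ends with a -50.4 kcal/mol reaction energy in electronic energy between the minima at the two ends of the path at B3LYP-D3(BJ)/def2-SVP in the gas phase. The same path has a -45.6 kcal/mol reaction energy in electronic energy between the minima at the two ends of the path at ωB97M-V/def2-TZVP//B3LYP-D3(BJ)/def2-SVP in the gas phase. The calculation also has a -42.1 kcal/mol reaction energy in electronic energy between the separate, relaxed molecules of the two sides at ωB97M-V/def2-TZVP//B3LYP-D3(BJ)/def2-SVP in the gas phase. On the overall energy of the step, the blind forecast of -42.0 kcal/mol for the reaction energy in electronic energy between the separate, relaxed molecules of the two sides at ωB97M-V/def2-TZVP//B3LYP-D3(BJ)/def2-SVP in the gas phase lies 0.1 kcal/mol over the calculated value and counts as a hit.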